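What has to be known before anything is claimed? Begin with what the two paths share. Both start from `N#C[C:1]#[N+:8][O-:4]` and `CO[C:5]1=[CH:2]CCCC1=O`. The former strings C1, N8 and O4 into a chain, with a cyano group on C1. The latter is a six-membered ring holding the double bond between C2 and C5, with a methoxy group on C5, a hydrogen on C2 and a ketone carbon next to C5. On either path C1 and O4 each take one end of that double bond, and two bonds form. The double bond between C2 and C5 drops to a single bond, and the triple bond C1-N8 drops to a double bond. At the transition state the reacting atoms form a ring of five atoms.

The fork lies in which end goes where. Path 2 joins C1 to C2 and O4 to C5, giving `CO[C@@:5]12[O:4][N:8]=[C:1](C#N)[C@@H:2]1CCCC2=O`. Path 1 joins C1 to C5 and O4 to C2, giving `CO[C@:5]12C(=O)CCC[C@H:2]1[O:4][N:8]=[C:1]2C#N`. Path 2 thus places O4 on the carbon bearing the methoxy group, and path 1 places C1 there.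

Three things stay open. How far have the new bonds come at each transition state? How high is each barrier from the common zero? And what sets the two transition states apart?

Two measures bear on the opening question. One is the distance across each new bond. For the other, the bond orders are of Wiberg's kind, in the IAO basis, at B3LYP-D3(BJ)/def2-SVP. Take path 2. Its saddle point shows C1-C2 at 2.26 Å and O4-C5 at 2.67 Å at the transition state of path 2. C1-C2 has made 25% of its change in bond order, and O4-C5 has made 10% of its change in bond order.

Do these figures carry over when the ends are swapped? Each path has to be read on its own terms. Path 1 shows C1-C5 at 2.35 Å and O4-C2 at 2.21 Å at the transition state of path 1. C1-C5 has made 24% of its change in bond order, and O4-C2 has made 28% of its change in bond order.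

Geometry gives no height, and a height needs a stated convention: what follows is electronic energy at ωB97M-V/def2-TZVP on geometries from B3LYP-D3(BJ)/def2-SVP in the gas phase wherever nothing else is named, with each barrier counted from the separated molecules. With that settled, the two barriers can stand side by side. From path 2 to path 1 the barrier in electronic energy above the separated molecules at ωB97M-V/def2-TZVP//B3LYP-D3(BJ)/def2-SVP in the gas phase goes up by 5.4 kcal/mol, from 9.8 kcal/mol to 15.2 kcal/mol. Is there a verdict between the two computed paths? Path 2 is favoured over path 1, of the paths computed.

What, then, can be said of the two transition states? A sceptic asks first where they stand along their paths. The transition state is early in both paths. Next comes the balance between the new bonds on the path with the swapped ends. O4-C2 and C1-C5 are about equally far along at the transition state of path 1.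

And the two products, each reached from the same starting pair? The reaction energy in electronic energy between the separate, relaxed molecules of the two sides at ωB97M-V/def2-TZVP//B3LYP-D3(BJ)/def2-SVP in the gas phase on path 2, -52.5 kcal/mol, is lower than that on path 1, -45.3 kcal/mol.

One check remains: how much does the gap in barriers hang on the method used for the energies? The barrier in electronic energy above the separated molecules at B3LYP-D3(BJ)/def2-SVP in the gas phase on path 1, 10.3 kcal/mol, is higher than that on path 2, 4.1 kcal/mol.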